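`C/[C:3](C/[N:4]=[C:5](/N)O)=[N:9]\O`

Two bonds have to be made in this step, C5-N9 and C3-N4, and none is broken outright. In the open-chain reactant `C/[C:3](C/[N:4]=[C:5](/N)O)=[N:9]\O` the carbon C3 is doubly bonded to N9, which bears a hydroxyl group, and a methylene group links C3 to N4, itself doubly bonded to C5. C5 carries an amino and a hydroxyl group. In the product `C[C:3]12C[N:4]1[C:5](N)(O)[N:9]2O` both double bonds are gone: C3-N9 drops to a single bond, and C5-N4 drops to a single bond. The new C3-N4 bond closes a ring of three atoms with the methylene carbon, and the new C5-N9 bond closes a ring of four atoms fused to it along C3-N4.

At the saddle point the reacting atoms C3, N4, C5 and N9 form a ring of four atoms. The saddle point and the minima on either side of it were optimised at B3LYP-D3(BJ)/def2-SVP in the gas phase; every other level enters as a single point on those geometries.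

What remains open is a matter of numbers. How high is the barrier of this double ring closure at the level of the geometries? What does each of the other two levels give for it? What does the product cost relative to the reactant?

The convention comes before the energies: barriers are counted from the minimum at the reactant end of the path; unless something else is named they are given in electronic energy, in the gas phase, at B3LYP-D3(BJ)/def2-SVP. For the climb to the saddle point, the barrier in electronic energy above the minimum at the reactant end of the path in the gas phase, always with the saddle point and the minima on both sides as optimised at B3LYP-D3(BJ)/def2-SVP, comes to 67.6 kcal/mol at B3LYP-D3(BJ)/def2-SVP, 68.6 kcal/mol at B3LYP/def2-SVP and 64.8 kcal/mol at ωB97M-V/def2-TZVP.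

The reaction energies are taken in the same order of levels. The level of the geometries yields a reaction energy in electronic energy between the minima at the two ends of the path at B3LYP-D3(BJ)/def2-SVP in the gas phase that comes to 48.6 kcal/mol. Next comes a reaction energy in electronic energy between the minima at the two ends of the path at B3LYP/def2-SVP//B3LYP-D3(BJ)/def2-SVP in the gas phase that comes to 49.5 kcal/mol. The third value is a reaction energy in electronic energy between the minima at the two ends of the path at ωB97M-V/def2-TZVP//B3LYP-D3(BJ)/def2-SVP in the gas phase that comes to 41.5 kcal/mol.

One shift of the barrier is available for this saddle point: set against B3LYP-D3(BJ)/def2-SVP, ωB97M-V/def2-TZVP//B3LYP-D3(BJ)/def2-SVP lowers the barrier, counted from the minimum at the reactant end of the path, by 2.8 kcal/mol, both in electronic energy in the gas phase.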